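Start with what is drawn. In `[CH2:1]=[CH:9][C@H:7](CC(C)C)[N+:5](C)(C)[O-:4]` the carbon C7 carries the isobutyl group, a vinyl group made of C9 and C1, and the nitrogen N5. C7 also carries one hydrogen and is a stereocentre. N5 bears two methyl groups and the oxygen O4, with a formal positive charge on N5 and a formal negative charge on O4. Following the chain from O4, one meets N5, C7, C9 and then C1, the methylene end of the vinyl group. The structure `[CH2:1]=[CH:9][C@@H:7](CC(C)C)[N+:5](C)(C)[O-:4]` has the same groups, drawn with the opposite configuration at C7. The two are mirror images, and either enantiomer can take either of the paths below.

What must change? On both paths C1-O4 forms, C7-N5 breaks, C1-C9 drops to a single bond and C9-C7 rises to a double bond. The Z-alkene path is written `CC(C)C[C@@H:7]([CH:9]=[CH2:1])[N+:5](C)(C)[O-:4]>>CC(C)C/[CH:7]=[CH:9]\[CH2:1][O:4][N:5](C)C`. The E-alkene path is written `CC(C)C[C@H:7]([CH:9]=[CH2:1])[N+:5](C)(C)[O-:4]>>CC(C)C/[CH:7]=[CH:9]/[CH2:1][O:4][N:5](C)C`. Nothing in that list of bonds separates them: the paths differ by name, with `CC(C)C/C=C\CON(C)C` on one side and `CC(C)C/C=C/CON(C)C` on the other.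

What, then, could tell them apart? The forecaster reasoned that the whole difference would lie in the transition state. It pictured the isobutyl group on C7 turned either outward or inward. It reasoned that the outward position would give the E-alkene and the inward position the Z-alkene. The forecaster expected that an inward group would press on the methyl groups of N5 and on a hydrogen of C1. An outward group should cost almost nothing. The forecaster thought that a primary alkyl group with its branch one carbon removed would still take up real room. The forecaster expected that the E-alkene path would have the lower barrier. It guessed a figure for the gap as well.

What follows is electronic energy at ωB97M-V/def2-TZVP on geometries from B3LYP-D3(BJ)/def2-SVP in the gas phase wherever nothing else is named, with each barrier counted from the reactant at its lowest located minimum. Now the heights of the two saddle points. The blind forecast that the E-alkene path would have the lower barrier holds: the barrier in electronic energy above the reactant at its lowest located minimum at ωB97M-V/def2-TZVP//B3LYP-D3(BJ)/def2-SVP in the gas phase on the E-alkene path, 20.7 kcal/mol, is lower than that on the Z-alkene path, 24.5 kcal/mol. The blind forecast of 2.5 kcal/mol for the gap by which the E-alkene path would lie below the other, both barriers taken in electronic energy above the reactant at its lowest located minimum at ωB97M-V/def2-TZVP//B3LYP-D3(BJ)/def2-SVP in the gas phase, came out 1.3 kcal/mol too small, which counts as a hit.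

A sceptic wants the separation stated for the two saddle points themselves: the barrier in electronic energy above the reactant at its lowest located minimum at ωB97M-V/def2-TZVP//B3LYP-D3(BJ)/def2-SVP in the gas phase of the Z-alkene path lies 3.8 kcal/mol above that of the E-alkene path. The E-alkene path is favoured over the Z-alkene path, of the paths computed.

Does a separation already stand in the products? For that one has to set the two alkenes side by side. The reaction energy in electronic energy between the separate, relaxed molecules of the two sides at ωB97M-V/def2-TZVP//B3LYP-D3(BJ)/def2-SVP in the gas phase on the Z-alkene path, -12.2 kcal/mol, is higher than that on the E-alkene path, -13.5 kcal/mol.

Next come the saddle points as structures, and what has to be known there is how far each changing bond has travelled. By bond order is meant the Wiberg bond order in the IAO basis, by charge the IAO charge, at B3LYP-D3(BJ)/def2-SVP. Where do the saddle points stand between reactant and product? The transition state is central in both paths. Of the bond being lost and the bond being made, which has moved further on each path? C7-N5 is further along than C1-O4 at the E-alkene transition state, and at the Z-alkene transition state, C7-N5 is further along than C1-O4.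

How far has the breaking bond gone on each path? The share of its change in bond order that C7-N5 has made at the Z-alkene transition state, 63%, is larger than that at the E-alkene transition state, 56%. The two paths are about the same in the share of its change in bond order that C1-O4 has made, the charge on C1 and the charge on C7, all at the transition state.

What remains to ask about are the two heteroatoms that began as a charged pair. The charge on N5 at the E-alkene transition state, 0.18 e, is more positive than that at the Z-alkene transition state, 0.15 e. For O4 the calculation has -0.49 e on O4 at the E-alkene transition state beside -0.47 e on O4 at the Z-alkene transition state.

A last question concerns the energies taken with the method that produced the geometries. The barrier in electronic energy above the reactant at its lowest located minimum at B3LYP-D3(BJ)/def2-SVP in the gas phase on the Z-alkene path, 13.2 kcal/mol, is higher than that on the E-alkene path, 10.1 kcal/mol.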